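`COc1ccc([C@H:8]([CH:1]=[CH2:6])[S:3][C:7]#[N:5])cc1`

The bonds change in a ring of six atoms, which runs from N5 through C7, S3, C8 and C1 to C6. The reactant is the thiocyanate `COc1ccc([C@H:8]([CH:1]=[CH2:6])[S:3][C:7]#[N:5])cc1`. Its sulfur atom S3 is bonded to two carbons: C8, a carbon of the carbon skeleton, and C7, the carbon of the cyano group. C7 bears no other substituent, and N5 is the terminal nitrogen of that group, joined to C7 by a triple bond. C8 is a stereogenic centre with four different substituents: a hydrogen, S3, a benzene ring and the vinyl group made up of C1 and C6. The benzene ring carries a methoxy group para to C8. C1 bears one hydrogen, and C6 is the methylene end of the vinyl group. In the reactant, N5 and C6 are not bonded to each other.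

In a single step, N5-C6 forms as a new bond between the nitrogen and the methylene end, and S3-C8 breaks. C7-S3 rises to a double bond, C8-C1 rises to a double bond, and C1-C6 drops to a single bond. N5-C7, drawn triple in the reactant, is drawn double in the product.

The product is the isothiocyanate `COc1ccc(/[CH:8]=[CH:1]\[CH2:6][N:5]=[C:7]=[S:3])cc1`, an isomer of the reactant. The methoxy-bearing benzene ring stays on C8, which keeps its one hydrogen and is now an alkene carbon, so the stereogenic centre of the reactant is gone. C1 keeps its hydrogen. The alkene is drawn with the benzene ring and C6 on the same side. C6 is still a methylene group, now placed between the alkene and N5. Sulfur is the terminal atom of the chain, bonded to C7 alone.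

As drawn, this reaction is a [3,3]-sigmatropic rearrangement of an allylic cyanate or thiocyanate to an isocyanate or isothiocyanate; a card of that class is counted over 48 such reactions that we have computed ourselves, each with a path that joins its two ends; all of them are computed here along the path that forms the new stereogenic double bond in the (Z) form, and start from an allyl cyanate or allyl thiocyanate. A barrier counts from the minimum at the reactant end of the path; all energies are electronic, at ωB97M-V/def2-TZVP//B3LYP-D3(BJ)/def2-SVP in the gas phase. The card's barriers have a median of 17.6 kcal/mol; eight of ten lie between 14.2 kcal/mol and 19.8 kcal/mol. Tried on its own members, each left out in turn, the median of the others misses the calculated barrier by 2.0 kcal/mol on the mean; 67% of these estimates lie within two kcal/mol. Made without this reaction, the estimate is 17.6 kcal/mol. Computed for this reaction itself, the barrier is 26.0 kcal/mol. That lies over the upper end of the span of the card's middle eight tenths. The estimate came out 8.4 kcal/mol too low, a miss larger than the card's mean error of 2.0 kcal/mol. At the saddle point, for N5-C6 the card's middle eight tenths run from 2.40 Å to 2.65 Å, the card's estimate is 2.56 Å, the calculated length 2.26 Å; for S3-C8 the card's middle eight tenths run from 1.97 Å to 2.13 Å, the card's estimate is 2.04 Å, the calculated length 2.79 Å. Judged by how far the bond changes have come, the transition state is central.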